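What has to happen to the bonds in `Cc1ccc(C[S@H+:6][SiH2-:8])cc1>>Cc1ccc(C[S:6][SiH3:8])cc1`, and how does the barrier of this step read in two kinds of calculation? Si8-H6 has to form and S6-H6 has to break. As drawn, from left to right, this step is a shift of a hydrogen from sulfur to silicon in the Lewis adduct of a silylene with a single thiol molecule, the second half of the insertion into the S-H bond, computed in the gas phase. The reactant is built on a benzene ring that carries a methyl group and, para to it, a methylene group. The methylene carbon is bonded to S6, which has a formal positive charge and three substituents as drawn: the methylene carbon, H6 and Si8. S6 is drawn with a defined configuration, and H6 is the sole hydrogen on it. Si8 has a formal negative charge and bears two hydrogens of its own beside its bond to S6. In the product, the new Si8-H6 bond gives Si8 three hydrogens beside S6, S6 now bears the methylene carbon and Si8, and both atoms are formally neutral. Geometries from B3LYP-D3(BJ)/def2-SVP; on them electronic energies in the gas phase, barriers from the reactant at its lowest located minimum. This step's barrier reads 16.1 kcal/mol at B3LYP-D3(BJ)/def2-SVP and 17.5 kcal/mol at B3LYP-D3(BJ)/def2-TZVP, a move by +1.4 kcal/mol. Of its class 141 steps are computed alike: for them that move has a median of +1.1 kcal/mol, and eight of ten lie between +0.3 kcal/mol and +1.5 kcal/mol: this step lies inside that span. Take the barrier at B3LYP-D3(BJ)/def2-SVP of a next step computed alike and add the median of its class; the barrier at B3LYP-D3(BJ)/def2-TZVP should lie within 0.8 kcal/mol of that: eight of ten or more of the counted steps lay inside. Before anything is added, this step's two barriers stand 1.4 kcal/mol apart; the sum with the median, 17.2 kcal/mol, is 0.3 kcal/mol off, within the allowance. This step belongs to the 141 steps counted.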